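How high is the barrier for making the one new carbon-carbon bond in this step? We write the reaction on the board: `NC(=O)[C@@H](C[CH:3]Cc1ccccc1)Cc1ccccc1.C(=O)(OC)[CH:8]=[CH2:9]>>[CH2:9]([C@@H:3](Cc1ccccc1)C[C@@H](Cc1ccccc1)C(N)=O)[CH:8]C(OC)=O`. The drawing shows an attack of a carbon radical on an alkene that bears an acceptor group.

Let us stay with the drawing for a moment. In the substrate, C3 carries the unpaired electron; it bears a benzyl group and a methylene link to a carbon that holds the amide group and a second benzyl group. In the methyl acrylate, C8 and C9 share the double bond, C9 is the bare methylene end, and C8 bears the ester group. The drawing asks for one new bond: C3-C9 forms, and C9-C8 becomes a single bond. In the product the unpaired electron sits on C8, next to the ester group, and C3 has become a stereocentre.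

Two questions now stand on the board. How far apart are C3 and C9 in the transition state? And how long is C9-C8 there? The computed structure has C3-C9 of length 2.32 Å at the saddle point, alongside C9-C8 measuring 1.35 Å at the saddle point. For comparison we write down C9-C8 measuring 1.33 Å in the path's first minimum and C9-C8 measuring 1.48 Å at the path's end. The new bond shows C3-C9 of length 1.55 Å at the product end.

Now we need energies: counting starts at the two partners' complex, in gas-phase free energy (Grimme's treatment of low modes, 1 atm and 298 K). Coordinates and energies rest on a neural network potential, OrbMol v2. For this addition we arrive at a 6.6 kcal/mol barrier. And where does the step land? For the step as drawn, we write down a reaction energy that comes to -19.3 kcal/mol between the two end minima. The start is one located arrangement of the partners, in one conformer, which need not be the lowest. The potential approximates ωB97M-V with def2-TZVPD.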